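The question asks which bonds change when the ketone of the reaction `O=[N+]([O-])c1cccc([C:6]2=[C:5](C(F)(F)F)[CH2:4][C:8](=[O:1])[CH2:9]2)c1>>[O+:1]#[C-:8].O=[N+]([O-])c1cccc([C:6](=[CH2:9])[C:5](C(F)(F)F)=[CH2:4])c1` gives its two products, and what barrier the step has. The reactant `[O:1]=[C:8]1[CH2:9][C:6](c2cccc([N+](=O)[O-])c2)=[C:5](C(F)(F)F)[CH2:4]1` has a five-membered all-carbon ring made up of C4, C5, C6, C8 and C9. C8 is the carbonyl carbon, double-bonded to O1, and it carries no substituent beyond O1 and its two ring neighbours. On either side of it stand the methylene groups C4 and C9, each with two hydrogens. C5 is bonded to C4 and bears the trifluoromethyl group. C6 is bonded to C9 and bears a phenyl ring, which has a nitro group meta to the attachment at C6. C5 and C6 are joined by the ring double bond. As drawn, from left to right, this step is a cheletropic loss of carbon monoxide from a cyclic ketone to a diene. C9-C8 breaks and C4-C8 breaks, and these are the two bonds that hold C8 in the ring. C8 leaves with O1 as `[C-:8]#[O+:1]`, drawn with a triple bond between the two atoms, a positive charge on O1 and a negative charge on C8. The four remaining ring carbons stand as an open chain in `[CH2:9]=[C:6]([C:5](=[CH2:4])C(F)(F)F)c1cccc([N+](=O)[O-])c1`. C9-C6 rises to a double bond and C5-C4 rises to a double bond, which makes C9 and C4 terminal methylene groups. C6-C5 drops to a single bond. C6 keeps the nitrophenyl group and C5 keeps the trifluoromethyl group, and no bond within these groups changes. In this class one molecule passes through the saddle point; level, geometries and harmonic frequencies: B3LYP-D3(BJ)/def2-SVP, gas phase; both barriers count from the reactant at its lowest located minimum. Vibrations keep half a quantum each even at absolute zero: the zero-point energy; its change on the way to the saddle point goes into the barrier. This reaction's barrier: 54.9 kcal/mol in electronic energy, 52.5 kcal/mol with zero-point energy; the correction is -2.4 kcal/mol. Over 383 counted reactions of the class: a median of -2.5 kcal/mol, -2.8 kcal/mol to -2.3 kcal/mol for four in five. Among these reactions a correction of -2.5 kcal/mol brought the electronic barrier to the one with zero-point energy, within a margin of 0.3 kcal/mol, in at least four cases in five. 54.9 kcal/mol less 2.5 kcal/mol leaves 52.4 kcal/mol; computed: 52.5 kcal/mol; the gap, 0.1 kcal/mol, lies inside the margin.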